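`N#CC[C:9](COC/[CH:2]=[CH:7]/[CH:3]=[CH2:1])=[CH2:5]`

Two bonds have to be made, C1-C5 and C2-C9. C3-C7 rises to a double bond, and C1-C3, C7-C2 and C5-C9 each drop to a single bond. In `[CH2:1]=[CH:3]/[CH:7]=[CH:2]/COC[C:9](=[CH2:5])CC#N` the four carbons C2, C7, C3 and C1 make up the diene, C9 and C5 carry the double bond that meets it, and a chain of methylene, oxygen and methylene ties C9 to C2. C9 also bears the cyanomethyl group. In `N#CC[C@:9]12[CH2:5][CH2:1][CH:3]=[CH:7][C@@H:2]1COC2` the six carbons C9, C2, C7, C3, C1 and C5 form one ring, and the new bond C2-C9 is shared with a five-membered ring that holds the oxygen.

The calculation locates a trans transition state at B3LYP-D3(BJ)/def2-SVP, and the minima on both sides were optimised at that same level. Every other level named below is a single point on those geometries. How far does the barrier differ from level to level on this one set of structures? And how far does the reaction energy differ?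

What follows is electronic energy at B3LYP-D3(BJ)/def2-SVP in the gas phase wherever nothing else is named, with each barrier counted from the reactant at its lowest located minimum. Three other levels stand beside the geometry's own. A change of basis set comes first: going from B3LYP-D3(BJ)/def2-SVP to B3LYP-D3(BJ)/6-31G(d)//B3LYP-D3(BJ)/def2-SVP, in electronic energy in the gas phase, moves the barrier, counted from the reactant at its lowest located minimum, by 0.9 kcal/mol, which counts as about the same. Next is a different functional with a different basis set: going from B3LYP-D3(BJ)/def2-SVP to M06-2X/6-311+G(d,p)//B3LYP-D3(BJ)/def2-SVP, in electronic energy in the gas phase, raises the barrier, counted from the reactant at its lowest located minimum, by 2.1 kcal/mol. The third keeps the basis set of the geometry's own level and changes the functional: going from B3LYP-D3(BJ)/def2-SVP to ωB97X-D/def2-SVP//B3LYP-D3(BJ)/def2-SVP, in electronic energy in the gas phase, raises the barrier, counted from the reactant at its lowest located minimum, by 3.2 kcal/mol. As for the barriers themselves, on the geometries optimised at B3LYP-D3(BJ)/def2-SVP, the saddle point's and those of the minima on both sides, the barrier in electronic energy above the reactant at its lowest located minimum in the gas phase comes to 23.3 kcal/mol at B3LYP-D3(BJ)/def2-SVP, 22.4 kcal/mol at B3LYP-D3(BJ)/6-31G(d), 25.4 kcal/mol at M06-2X/6-311+G(d,p) and 26.5 kcal/mol at ωB97X-D/def2-SVP.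

The second question concerns the two ends of the step, the open-chain reactant and the bicyclic product. The geometry's own level yields a reaction energy in electronic energy between the separate, relaxed molecules of the two sides at B3LYP-D3(BJ)/def2-SVP in the gas phase that comes to -29.8 kcal/mol. The single point with the changed basis set gives a reaction energy in electronic energy between the separate, relaxed molecules of the two sides at B3LYP-D3(BJ)/6-31G(d)//B3LYP-D3(BJ)/def2-SVP in the gas phase that comes to -30.5 kcal/mol. Next comes a reaction energy in electronic energy between the separate, relaxed molecules of the two sides at M06-2X/6-311+G(d,p)//B3LYP-D3(BJ)/def2-SVP in the gas phase that comes to -33.3 kcal/mol. The third single point gives a reaction energy in electronic energy between the separate, relaxed molecules of the two sides at ωB97X-D/def2-SVP//B3LYP-D3(BJ)/def2-SVP in the gas phase that comes to -38.7 kcal/mol.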